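What has to be made and broken in `C[CH2:3][S:4][S@@:2](c1c(F)c(F)c(F)c(F)c1F)=[O:8]>>C[CH:3]=[S:4].Fc1c(F)c(F)c([S:2][OH:8])c(F)c1F`? H3-O8 has to form, and H3-C3 and S4-S2 have to break. On the drawn structures, C3 carries a methyl group and H3 and is bonded to S4. S4 is bonded to S2, and S2 carries O8 and a six-membered ring bearing five fluorine atoms. In the same step C3-S4 gains double-bond character and S2-O8 drops to a single bond. H3 starts on C3 and ends on O8. The step drawn here, read from left to right, is a syn elimination of a thiosulfinate over five centres, giving a thiocarbonyl compound and a sulfenic acid.

Where does the saddle point of this step come from? Its geometry, like those of the minima on both sides, was optimised at B3LYP-D3(BJ)/def2-SVP, and at the saddle point C3, S4, S2, O8 and H3 form a ring of five atoms. Every other level here is a single point on those structures. A careful reader now has two things to pin down. How much does the barrier depend on the level laid over these structures? And what is its height at each of them? The terms have to be settled before any energy enters: unless the sentence names something else, read every energy as electronic energy at B3LYP-D3(BJ)/def2-SVP in the gas phase and every barrier as measured from the reactant at its lowest located minimum.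

Start with the level that changes only the basis set. With B3LYP-D3(BJ)/def2-SVP as the reference, B3LYP-D3(BJ)/6-31G(d)//B3LYP-D3(BJ)/def2-SVP gives a barrier, counted from the reactant at its lowest located minimum, that is 4.3 kcal/mol higher, in electronic energy in the gas phase. What happens when functional and basis set are both exchanged? For the first such level, with B3LYP-D3(BJ)/def2-SVP as the reference, M06-2X/def2-TZVP//B3LYP-D3(BJ)/def2-SVP gives a barrier, counted from the reactant at its lowest located minimum, that is 8.2 kcal/mol higher, in electronic energy in the gas phase. The remaining level also differs in both, and here with B3LYP-D3(BJ)/def2-SVP as the reference, ωB97M-V/def2-TZVP//B3LYP-D3(BJ)/def2-SVP gives a barrier, counted from the reactant at its lowest located minimum, that is 10.7 kcal/mol higher, in electronic energy in the gas phase.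

A shift is only a difference, and the heights themselves are still open. What does the level of the geometry itself give? The calculation finds a 15.5 kcal/mol barrier in electronic energy above the reactant at its lowest located minimum at B3LYP-D3(BJ)/def2-SVP in the gas phase. With the basis set exchanged, the saddle point stands at a 19.8 kcal/mol barrier in electronic energy above the reactant at its lowest located minimum at B3LYP-D3(BJ)/6-31G(d)//B3LYP-D3(BJ)/def2-SVP in the gas phase. Next in the same sequence comes a 23.7 kcal/mol barrier in electronic energy above the reactant at its lowest located minimum at M06-2X/def2-TZVP//B3LYP-D3(BJ)/def2-SVP in the gas phase. The last of the four brings a 26.2 kcal/mol barrier in electronic energy above the reactant at its lowest located minimum at ωB97M-V/def2-TZVP//B3LYP-D3(BJ)/def2-SVP in the gas phase.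

One question remains: what separates the two sides of the step once the molecules stand apart and relaxed? The same four levels answer in the same sequence. First stands a reaction energy that comes to 10.1 kcal/mol in electronic energy between the separate, relaxed molecules of the two sides at B3LYP-D3(BJ)/def2-SVP in the gas phase. Then comes a reaction energy that comes to 13.0 kcal/mol in electronic energy between the separate, relaxed molecules of the two sides at B3LYP-D3(BJ)/6-31G(d)//B3LYP-D3(BJ)/def2-SVP in the gas phase. The third entry is a reaction energy that comes to 11.5 kcal/mol in electronic energy between the separate, relaxed molecules of the two sides at M06-2X/def2-TZVP//B3LYP-D3(BJ)/def2-SVP in the gas phase. The fourth gives a reaction energy that comes to 13.5 kcal/mol in electronic energy between the separate, relaxed molecules of the two sides at ωB97M-V/def2-TZVP//B3LYP-D3(BJ)/def2-SVP in the gas phase.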